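`O=c1o[cH:5][cH:1][cH:9][c:8]1C(F)(F)F.[CH:2]#[CH:7]>>O=C1O[C@H:5]2[CH:1]=[CH:9][C@:8]1(C(F)(F)F)[CH:2]=[CH:7]2`

`O=c1o[cH:5][cH:1][cH:9][c:8]1C(F)(F)F.OC[C:7]#[CH:2]>>O=C1O[C@H:5]2[CH:1]=[CH:9][C@:8]1(C(F)(F)F)[CH:2]=[C:7]2CO`

The pair shown is made of two reactions of a single class: each time, from left to right as drawn, a Diels-Alder reaction of a 2-pyrone with an alkyne.

One swap separates the two: C7 carries a hydrogen in the hydrogen member and a hydroxymethyl group in the hydroxymethyl member. Left-hand side: the pyrone with its trifluoromethyl group on C8, plus an alkyne with carbons C2 and C7, which is ethyne itself in the hydrogen member and a terminal alkyne in the hydroxymethyl member. Right-hand side: one molecule, a bicycle with C5 and C8 as bridgeheads, joined by three two-atom bridges: C1 and C9, C2 and C7, and the lactone unit of ring oxygen and carbonyl carbon.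

For both members alike, the right-hand side has two bonds that the left-hand side lacks: C8-C2 and C5-C7. Neither reaction breaks a bond outright. C1-C5 drops to a single bond, C8-C9 drops to a single bond, and C9-C1 rises to a double bond. C2-C7 is triple on the left-hand side and double on the right-hand side.

Now the group. On the left-hand side of the hydroxymethyl member it sits directly on C7, an alkyne carbon, and C2 bears a hydrogen. On the right-hand side it sits on C7 again, now a ring carbon holding the new bond C5-C7 and the double bond to C2. On each side, then, the group stands on an atom whose bonds change, with its hydroxyl oxygen two bonds from C7.

The structures of reactants and products were optimised once, at B3LYP-D3(BJ)/def2-SVP, and both levels use them; right-hand side less left-hand side, taken between the separate, relaxed molecules of the two sides: that is either member's reaction energy; gas phase and electronic energy are common to the four reaction energies; a difference of 1.0 kcal/mol or less is too close to call; above that, the lower reaction energy is the more negative or less positive one.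

The reaction energies at B3LYP/def2-SVP are -31.8 kcal/mol (the hydrogen member) and -31.9 kcal/mol (the hydroxymethyl member): a difference of 0.1 kcal/mol, too close to call.

At B3LYP-D3(BJ)/def2-SVP the hydrogen member shows a reaction energy of -38.8 kcal/mol, the hydroxymethyl member one of -40.7 kcal/mol: the hydroxymethyl member is lower in reaction energy by 1.9 kcal/mol.

The difference, the hydroxymethyl member's reaction energy less the hydrogen member's, is itself a reaction energy: that of a formal exchange, the hydroxymethyl member's reaction run forwards and the hydrogen member's run backwards.

The step from B3LYP/def2-SVP to B3LYP-D3(BJ)/def2-SVP changes the reaction energy of the hydrogen member by -7.0 kcal/mol and that of the hydroxymethyl member by -8.8 kcal/mol; the difference between the two changes by 1.8 kcal/mol, from -0.1 kcal/mol to -1.9 kcal/mol.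

In this class, where 550 pairs of 320 reactions are counted, this change of level shifts a reaction energy by 8.9 kcal/mol and the difference within a pair by 1.2 kcal/mol, median sizes; in eight pairs out of ten the difference changes by at most 2.3 kcal/mol; 433 pairs can be ranked at B3LYP/def2-SVP, and at B3LYP-D3(BJ)/def2-SVP the ranking is unchanged in 377, reversed in 4 and lost, as too close, in 52; this pair was itself counted for the class.

For one more pair from the class, the difference at B3LYP-D3(BJ)/def2-SVP can be put equal to the one at B3LYP/def2-SVP, a rule that is off by 2.3 kcal/mol or less eight times out of ten; in 377 of the 433 ranked pairs the lower member stays the same; single reaction energies are shifted at least twice as much, 8.9 kcal/mol against 1.2 kcal/mol in the median; the 2.3 kcal/mol reflects how the differences scatter, not how accurate either level is.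

Held against that rule, this pair's difference changes by 1.8 kcal/mol, within the rule's 2.3 kcal/mol; at B3LYP/def2-SVP no lower member can be named, while at B3LYP-D3(BJ)/def2-SVP the hydroxymethyl member lies lower.

How often such an estimate holds was counted on some computed cases of the class; for further cases it may hold less often.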